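`COC(=O)[C:7](S(C)(=O)=O)=[N+:2]=[N-:3].N#CC[C:6]#[CH:8]`

A methyl ester group and a methylsulfonyl group sit on C7 of the diazo compound, and a cyanomethyl group sits on C6 of the alkyne, next to the hydrogen-bearing end C8: `COC(=O)[C:7](S(C)(=O)=O)=[N+:2]=[N-:3].N#CC[C:6]#[CH:8]>>COC(=O)[C@@:7]1(S(C)(=O)=O)[N:2]=[N:3][C:6](CC#N)=[CH:8]1`. The step drawn here, read from left to right, is a 1,3-dipolar cycloaddition of a diazo compound to an alkyne.

What does each molecule bring to the step? The diazo compound brings a chain of three atoms, C7, N2 and N3, with a double bond from C7 to N2 and another from N2 to N3. As drawn, N2 bears a positive formal charge and N3 a negative one. C7 carries no hydrogen: its two remaining bonds go to the ester carbon and to sulfur. The alkyne brings the triple bond between C6 and C8. C8 bears one hydrogen, and C6 bears the methylene group that carries the cyano group.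

Which atoms become joined? Two bonds form. C7-C8 is a new bond between the carbon end of the diazo chain and the hydrogen-bearing alkyne carbon. N3-C6 is a new bond between the outer nitrogen and the alkyne carbon that holds the cyanomethyl group.

What happens to the bonds already there? C7-N2 drops to a single bond. C8-C6 drops to a double bond. N2-N3 is drawn double on both sides of the arrow.

What is new in the product? A ring of five atoms now runs through C7, N2, N3, C6 and C8, and the formal charges are gone. C7 is a stereocentre, bearing the ester group, the methylsulfonyl group, N2 and C8. C8 keeps its hydrogen.

The geometries come from B3LYP-D3(BJ)/def2-SVP; the barriers, electronic energies in the gas phase, count from the separated molecules. This step's barrier is 14.3 kcal/mol at B3LYP-D3(BJ)/def2-SVP and 18.3 kcal/mol at B3LYP-D3(BJ)/def2-TZVP: it moves by +4.0 kcal/mol. Over 226 steps of the class, computed alike, that change has a median of +2.8 kcal/mol; its middle eight tenths run from +1.8 kcal/mol to +4.6 kcal/mol: this step lies inside that span. In eight of ten or more of these steps the class's median, added to the barrier at B3LYP-D3(BJ)/def2-SVP, gave the barrier at B3LYP-D3(BJ)/def2-TZVP to within 1.8 kcal/mol: on a next step of the class computed alike allow for that much. This step's own sum, 17.1 kcal/mol, misses its barrier at B3LYP-D3(BJ)/def2-TZVP by 1.2 kcal/mol: within the allowance.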